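How far along its path does the saddle point of `CC(=O)[C:7](C)=[N+:9]=[N-:1].c1coc([C:8]#[N:3])n1>>CC(=O)[C@:7]1(C)[N:9]=[N:1][N:3]=[C:8]1c1ncco1` lie, and where does that stand among steps of the same class?

Let us begin with the bonds. Two have to be made: C7-C8 joins the carbon of the diazo unit to the carbon of the cyano group, and N1-N3 joins the end nitrogen of the diazo unit to the nitrogen of the cyano group. No bond breaks outright, so no atom leaves either molecule. The old bonds change their order. C7-N9 drops to a single bond. C8-N3 drops to a double bond.

The step drawn here, read from left to right, is a 1,3-dipolar cycloaddition of a diazo compound to a nitrile.

Now take the molecules one at a time and read them as drawn. The diazo compound `CC(=O)[C:7](C)=[N+:9]=[N-:1]` has a chain of three reacting atoms, C7, N9 and N1, with a formal positive charge on N9 and a formal negative charge on N1. C7 carries no hydrogen. It bears a methyl group and an acetyl group, and the carbonyl carbon of the acetyl group is bonded directly to C7. N1 has no other neighbour than N9.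

The nitrile `[N:3]#[C:8]c1ncco1` has its two reacting atoms in the cyano group, C8 and N3, joined by a triple bond. C8 is bonded to a carbon of an oxazole ring, a ring of five atoms holding one oxygen, one nitrogen and three carbons. That ring carbon stands between the ring oxygen and the ring nitrogen. N3 has no other neighbour than C8.

In the product `CC(=O)[C@:7]1(C)[N:9]=[N:1][N:3]=[C:8]1c1ncco1` the atoms C7, N9, N1, N3 and C8 are closed into a new ring. Go round it: C7 is singly bonded to N9, N9 doubly bonded to N1, N1 singly bonded to N3, N3 doubly bonded to C8, and C8 singly bonded to C7. The formal charges are gone. C7 now holds four different neighbours, the methyl group, the acetyl group, N9 and C8, and it is drawn with a defined configuration. C8 still carries the oxazole ring, so the acetyl group and the oxazole ring stand on neighbouring atoms of the new ring.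

At the saddle point the reacting atoms form a ring of five atoms, and the carbonyl of the acetyl group is s-trans to the reacting C7-N9 double bond.

Energies are electronic, at B3LYP-D3(BJ)/def2-SVP in the gas phase, counted from the complex of the two partners; how far a bond has come means the share made of its change in Wiberg bond order between the path's two ends. 26.0 kcal/mol up to the saddle point, -0.6 kcal/mol from end to end of the path. At the saddle point C7-C8 measures 2.01 Å (bond order 0.44) and N1-N3 measures 2.21 Å (bond order 0.31). At the saddle point the two forming bonds have come 37% of their way on the mean; its class, 53 steps computed alike, has a median of 33%, with eight of ten from 28% to 37%: this step lies at the upper edge of that span, within a point of its end. Halved at the median of their reaction energies, -10.0 kcal/mol, these steps show a median of 31% at the saddle points of the more downhill half and of 36% in the other half: in this class the bonds have come less far at the saddle points of the more downhill steps; this step is of the less downhill half. Three classes computed alike, in the order of their median reaction energies, each with that median and with the median of how far the bonds have come at its saddle points: a transfer of two hydrogens from a dihydroarene to an alkene, drawn as one step, 33 steps: -39.0 kcal/mol, 40%; a 1,3-dipolar cycloaddition of a nitrile sulfide to a carbonyl group, 56 steps: -23.5 kcal/mol, 32%; this step's class, 53 steps: -10.0 kcal/mol, 33%. Over the steps of this step's class the bond in C7-C8's place is the further along at the saddle point in 55 of every 100, the one in N1-N3's place in 0; in 45 the two are level or no call can be made; in this step C7-C8 is the further along. In this step's class the bonds have come within 5 points of the class's median in eight of ten or more of the steps: so much to allow for on a next step of the class; less far the more downhill that next step is. At the more reliable ωB97M-V/def2-TZVP the median reaction energy for the 1,3-dipolar cycloaddition of a nitrile sulfide to a carbonyl group would be about -36 kcal/mol in place of -23.5 kcal/mol.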